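`C[N+:4](=[CH2:6])[N-:3]C(=O)c1ccccc1.C[C:9]#[CH:7]>>C[N:4]1[CH2:6][CH:7]=[C:9](C)[N:3]1C(=O)c1ccccc1`

`C[N+:4](=[CH2:6])[N-:3]C(=O)c1ccccc1.CO[C:9]#[CH:7]>>CO[C:9]1=[CH:7][CH2:6][N:4](C)[N:3]1C(=O)c1ccccc1`

The two reactions drawn here belong to one class: read from left to right, each is a 1,3-dipolar cycloaddition of an azomethine imine to an alkyne.

Single change between the two: the group on C9. The methyl member has a methyl group there, the methoxy member a methoxy group bonded through its oxygen. Everything else about the reacting framework is shared. One molecule in both is the azomethine imine: N3 carries the negative formal charge and a benzoyl group, N4 carries the positive formal charge and a methyl group of its own, and N4 is double-bonded to the methylene carbon C6. The other molecule is a terminal alkyne, propyne in the methyl member and methoxyethyne in the methoxy member; its triple bond runs from C7, which holds the hydrogen, to C9. Two bonds form in both reactions: C6-C7 joins the methylene end to the terminal alkyne carbon, and N3-C9 joins the benzoyl-bearing nitrogen to the substituted alkyne carbon. No bond breaks. C6-N4 drops to a single bond, and C7-C9 is a double bond in the product. C9, the atom bearing the varied group, is itself a reacting atom that gains a bond. Each product is a neutral five-membered ring with two adjacent nitrogens and one carbon-carbon double bond. The ring runs N3, N4, C6, C7, C9, with the benzoyl group still on N3.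

The level and the medium stay the same throughout: B3LYP-D3(BJ)/def2-SVP, in the gas phase; two barriers that lie 1.0 kcal/mol or less apart count as too close to call; one set of geometries, from B3LYP-D3(BJ)/def2-SVP, serves both kinds of energy, and the harmonic frequencies come from there too; the zero of both barriers is the separated molecules; 298.15 K and 1 atm, ideal gas, are the conditions of the free energies; two freely moving molecules have become one body at the saddle point, which trades translation and rotation for vibration, and the free energy counts this trade where the electronic energy does not. The methyl member's barrier stands at 8.3 kcal/mol and the methoxy member's at 3.4 kcal/mol in electronic energy; the methoxy member's is the lower by 4.9 kcal/mol. The methyl member comes to a barrier of 20.7 kcal/mol in free energy, the methoxy member to one of 16.9 kcal/mol, a gap of 3.8 kcal/mol with the methoxy member as the lower. Going from electronic energy to free energy, the barrier of the methyl member moves by +12.4 kcal/mol, that of the methoxy member by +13.5 kcal/mol; the gap, the methoxy member's barrier less the methyl member's, goes from -4.9 kcal/mol to -3.8 kcal/mol: a move of 1.1 kcal/mol. Over 99 counted pairs, made of 121 reactions of this class, 13.4 kcal/mol is the median size of a barrier's move and 0.6 kcal/mol that of a gap's; eight of ten gaps move by 1.1 kcal/mol or less; the order that is called in electronic energy, in 71 pairs, stands in free energy in 62, is turned round in none and is too close to call in 9; this pair is among those counted. If a further pair of this class is in question, the gap in electronic energy stands for the gap in free energy, give or take 1.1 kcal/mol in eight cases of ten; the barriers themselves move at least twice as far: 13.4 kcal/mol in the median against 0.6 kcal/mol; how true the harmonic treatment is lies outside these numbers. This pair's gap moves by 1.1 kcal/mol, within the allowance of 1.1 kcal/mol; the pair's order holds: the methoxy member has the lower barrier in electronic energy and in free energy.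

How often such an estimate holds was counted on some computed cases of the class; for further cases it may hold less often.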